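`O=C(c1cn[c:7]([N:3]=[N+:8]=[N-:1])[n:5]c1)C(F)(F)F`

The azide group sits on C7 of a pyrimidine ring: it is attached through N3 and runs on through the central N8 to the terminal N1. As drawn, N8 carries a formal positive charge and N1 a formal negative charge. C7 stands between two ring nitrogen atoms, and one of them is N5; the other carries no label and has no bond on the list of changes. Neither N5 nor N1 bears a substituent. The ring carbon opposite C7 carries a trifluoroacetyl group, a carbonyl carbon joined to a trifluoromethyl group, and the two ring carbons on either side of it each carry one hydrogen. The whole reactant `[N-:1]=[N+:8]=[N:3][c:7]1ncc(C(=O)C(F)(F)F)c[n:5]1` is a single molecule, and both reacting ends belong to it: N1 at the end of the azide chain and N5 in the ring, linked through N8, N3 and C7. The one new bond is N5-N1, which forms and closes a ring through N5, N1, N8, N3 and C7. As drawn, no bond breaks, and the product keeps every atom of the reactant. C7-N3 gains double-bond character, and N8-N1 now lies within the new ring. The product `O=C(c1cnc2nnnn2c1)C(F)(F)F` is a fused bicycle with no formal charges as drawn. Its six-membered ring is the original pyrimidine ring, and its five-membered ring is a tetrazole with four nitrogen atoms and one carbon. The two rings share one edge. The trifluoroacetyl group stays on its ring carbon, in the six-membered ring, and takes no part in the new ring.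

This reaction's class has a card, which rests on 38 reactions of our own computing; each is, as drawn, an azide-tetrazole ring closure, and has a path that joins its two ends; all of them start from a 2-azidopyrimidine with a group at position 5. At ωB97M-V/def2-TZVP//B3LYP-D3(BJ)/def2-SVP in the gas phase, all energies are electronic; a barrier counts from the minimum at the reactant end of the path. Eight of ten barriers of the card lie between 23.9 kcal/mol and 24.5 kcal/mol; the median is 24.2 kcal/mol. The card's test on itself: each member is left out in turn and given the median of the others; the mean absolute error is 0.2 kcal/mol, and 100% of the estimates lie within two kcal/mol. The card's estimate for this reaction, made without it, comes to 24.1 kcal/mol. Computed for this reaction itself, the barrier is 24.5 kcal/mol. This barrier lies at the upper edge of the span in which eight of ten of the card's barriers lie. The estimate is 0.4 kcal/mol too low; this miss is about as large as the card's mean error, 0.2 kcal/mol. At the saddle point, for N5-N1 eight of ten of the card's reactions have 1.93 Å to 1.94 Å, the card estimates 1.93 Å, and the calculation gives 1.93 Å. As judged by how far its bonds have changed, the saddle point is central.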